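`COC(=O)c1ccc(-[n:3]2[n:8][c:4](C)[o:7][c:5]2=O)cc1>>COC(=O)c1ccc([N-:3][N+:8]#[C:4]C)cc1.O=[C:5]=[O:7]`

`C[Si](C)(C)C[n:3]1[n:8][c:4](C)[o:7][c:5]1=O>>C[Si](C)(C)C[N-:3][N+:8]#[C:4]C.O=[C:5]=[O:7]`

Read from left to right, both reactions drawn here are of one class: each is a loss of carbon dioxide from a 1,3,4-oxadiazol-2(3H)-one to a nitrile imine.

In the 4-(methoxycarbonyl)phenyl member and the (trimethylsilyl)methyl member alike, the reactant holds a five-membered ring with a methyl group and a carbonyl oxygen attached to it. Going round the ring, the atoms are N3, N8, C4, O7 and C5. N8 and C4 are joined by a double bond, the methyl group stands on C4, and the carbonyl oxygen stands on C5. In both reactions two ring bonds break: C4-O7 and N3-C5. No new bond forms between separate atoms. C5-O7 rises to a double bond, and C4-N8 rises to a triple bond. The ring thus opens into two molecules. One product is carbon dioxide, made up of C5, O7 and the carbonyl oxygen. The other is the nitrile imine, a chain of C4, N8 and N3 with the methyl group on C4, a positive formal charge on N8 and a negative formal charge on N3. The one group that is changed stands on N3, an atom that loses a bond. In the 4-(methoxycarbonyl)phenyl member, N3 carries a benzene ring directly, with the methoxycarbonyl group at the ring carbon para to N3. In the (trimethylsilyl)methyl member, N3 carries a methylene carbon, which bears a silicon atom with three methyl groups. Each group stays on N3 in the nitrile imine.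

Two barriers that lie 1.0 kcal/mol or less apart count as too close to call; no structure is optimised anew for the other kind of energy: geometries and harmonic frequencies are those of B3LYP-D3(BJ)/def2-SVP; both members' barriers are counted from the reactant at its lowest located minimum; all barriers here come from one level, B3LYP-D3(BJ)/def2-SVP, in the gas phase; for the free energies every molecule counts as an ideal gas at 1 atm and 298.15 K. In electronic energy the barrier is 53.5 kcal/mol for the 4-(methoxycarbonyl)phenyl member and 55.0 kcal/mol for the (trimethylsilyl)methyl member: the 4-(methoxycarbonyl)phenyl member has the lower barrier, by 1.5 kcal/mol. The barriers in free energy are 47.8 kcal/mol for the 4-(methoxycarbonyl)phenyl member and 50.6 kcal/mol for the (trimethylsilyl)methyl member; between the two lies a gap of 2.8 kcal/mol, the 4-(methoxycarbonyl)phenyl member being the lower. The change from electronic energy to free energy moves the 4-(methoxycarbonyl)phenyl member's barrier by -5.7 kcal/mol and the (trimethylsilyl)methyl member's by -4.4 kcal/mol; the gap, the (trimethylsilyl)methyl member's barrier less the 4-(methoxycarbonyl)phenyl member's, goes from +1.5 kcal/mol to +2.8 kcal/mol: a move of 1.3 kcal/mol. Across 86 counted pairs of 41 reactions in this class, the same change of the kind of energy moves a barrier by 5.6 kcal/mol in the median and a pair's gap by 0.5 kcal/mol, sizes without sign; eight of ten gaps move by 1.2 kcal/mol or less; of the 29 pairs whose gap is called in electronic energy, the order in free energy is the same in 28, the reverse in none and too close to call in 1; the count takes in this pair too. If a further pair of this class is in question, the gap in electronic energy stands for the gap in free energy, give or take 1.2 kcal/mol in eight cases of ten; a single barrier is another matter: its median move, 5.6 kcal/mol, is at least twice the gap's, 0.5 kcal/mol; these numbers leave aside how near the harmonic treatment comes to the truth. With 1.3 kcal/mol, the move of this pair's gap lies beyond the allowance of 1.2 kcal/mol; the order of the two holds, with the 4-(methoxycarbonyl)phenyl member the lower in electronic energy as in free energy.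

How often such an estimate holds was counted on some computed cases of the class; for further cases it may hold less often.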